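Which bonds have to be made and broken, by atom label, in `CC[C:3]#[N+:9][N-:8]C.N#C[C:2]#[C:5]C#N>>CC[c:3]1[n:9][n:8](C)[c:5](C#N)[c:2]1C#N`?

As drawn, from left to right, this step is a 1,3-dipolar cycloaddition of a nitrile imine to an alkyne.

Two bonds have to be made: C3-C2 and N8-C5. No pair of labelled atoms ends with no bond between them. What is gone on the product side is a triple bond in each partner: C3-N9 is a triple bond on the left and, with the ring written in localised bonds, a double bond on the right, and the same change applies to C2-C5.

The left side holds two open-chain molecules. The nitrile imine is a three-atom chain of C3, N9 and N8, with a formal plus charge on N9 and a formal minus charge on N8. An ethyl group sits on C3 and a methyl group on N8. The alkyne has C2 and C5 as its triple-bonded carbons, each bearing a cyano group, and as drawn its two ends are alike.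

The right side holds one molecule, a five-membered ring of three carbon atoms and two adjacent nitrogen atoms, with no formal charge. In that ring, N9 carries no substituent.

The comparison is of electronic energies in the gas phase; a reaction energy is the difference between the separate, relaxed molecules of the two sides; the geometries come from B3LYP-D3(BJ)/def2-SVP and stay the same at both levels. At M06-2X/def2-TZVP this step's reaction energy is -116.9 kcal/mol; at ωB97M-V/def2-TZVP it is -121.6 kcal/mol; the shift is -4.7 kcal/mol. For this class (384 counted steps), the median shift is -4.0 kcal/mol and eight of ten fall between -5.1 kcal/mol and -3.1 kcal/mol; this step is among those counted and lies inside that span. As to a further step of the class, the reaction energy at ωB97M-V/def2-TZVP is estimated as the one at M06-2X/def2-TZVP less 4.0 kcal/mol; 1.1 kcal/mol is the margin (how far that span reaches from its median); what the margin covers is the shift's spread among the counted steps, not the error of either level. On this step: -116.9 kcal/mol less 4.0 kcal/mol gives -120.9 kcal/mol, against -121.6 kcal/mol at ωB97M-V/def2-TZVP, 0.7 kcal/mol away, inside the margin.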